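What has to be made and broken in `CC(=O)N(C)[C:7]1=[C:2](C)[CH2:8][CH:10]=[CH:3][CH2:9]1>>CC(=O)N(C)[c:7]1[c:2](C)[cH:8][cH:10][cH:3][cH:9]1.[H][H]`? H8-H9 has to form, while H8-C8 and C9-H9 have to break. The step drawn here, read from left to right, is a loss of dihydrogen from a cyclohexa-1,4-diene to an arene. C8 and C9 are the two carbons of the six-membered ring that stand outside both drawn double bonds; one path round the ring from C8 to C9 runs through C2 and C7, the other through C10 and C3. C7 bears the nitrogen of the amide group and C2 a methyl group. Among the ring bonds, C8-C2, C8-C10, C7-C9 and C9-C3 gain double-bond character on the way to the arene.

What has to be known next is the height of the saddle point, and any such height needs a stated reference. The saddle point and the minima on both sides were optimised at B3LYP-D3(BJ)/def2-SVP, and every other level here is a single point on those structures. Here, barriers are counted from the reactant at its lowest located minimum; unless something else is named they are given in electronic energy, in the gas phase, at B3LYP-D3(BJ)/def2-SVP. How high, then, is the saddle point? The calculation gives a 47.0 kcal/mol barrier at B3LYP-D3(BJ)/def2-SVP in the gas phase, in electronic energy, above the reactant at its lowest located minimum. And what is the balance between the two sides? The step comes to a reaction energy of -0.2 kcal/mol at B3LYP-D3(BJ)/def2-SVP in the gas phase, in electronic energy, between the separate, relaxed molecules of the two sides.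

Are these numbers tied to the level that produced them? The basis set is the place to start, and B3LYP-D3(BJ)/def2-TZVP is the level to ask. This single point yields a 47.7 kcal/mol barrier at B3LYP-D3(BJ)/def2-TZVP//B3LYP-D3(BJ)/def2-SVP in the gas phase, in electronic energy, above the reactant at its lowest located minimum. For the two sides it brings a reaction energy of -1.9 kcal/mol at B3LYP-D3(BJ)/def2-TZVP//B3LYP-D3(BJ)/def2-SVP in the gas phase, in electronic energy, between the separate, relaxed molecules of the two sides. How large is the shift in the barrier? With B3LYP-D3(BJ)/def2-SVP as the reference, B3LYP-D3(BJ)/def2-TZVP//B3LYP-D3(BJ)/def2-SVP moves the barrier, counted from the reactant at its lowest located minimum, by no more than 0.7 kcal/mol, which counts as about the same, in electronic energy in the gas phase.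

What of a different functional? ωB97X-D/def2-SVP shares its basis set with the level of the geometry. Its single point yields a 52.0 kcal/mol barrier at ωB97X-D/def2-SVP//B3LYP-D3(BJ)/def2-SVP in the gas phase, in electronic energy, above the reactant at its lowest located minimum. The two sides stand at a reaction energy of 4.4 kcal/mol at ωB97X-D/def2-SVP//B3LYP-D3(BJ)/def2-SVP in the gas phase, in electronic energy, between the separate, relaxed molecules of the two sides. And the shift in the barrier this time? With B3LYP-D3(BJ)/def2-SVP as the reference, ωB97X-D/def2-SVP//B3LYP-D3(BJ)/def2-SVP gives a barrier, counted from the reactant at its lowest located minimum, that is 5.0 kcal/mol higher, in electronic energy in the gas phase. Outside that comparison, ωB97M-V/def2-TZVP, which benchmarks usually find more accurate, gives this step a barrier of 51.0 kcal/mol and a reaction energy of +2.6 kcal/mol on the same geometries. In electronic energy the step is therefore uphill, not downhill.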